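Put yourself where the forecaster stood. It had the structures, the bonds that change, the level and the medium, and it had no number of the calculation. This is the step it was handed: `CC(C)c1cn[c:3]([O:6]/[CH:9]=[N:7]/C)nc1>>CC(C)c1cn[c:3]([N:7](C)[CH:9]=[O:6])nc1`.

The step drawn here, read from left to right, is a Chapman rearrangement.

What can you read off the left side? C3 belongs to a six-membered ring and sits between two ring nitrogens. It carries O6, O6 is joined to C9, and C9 is double-bonded to N7, which bears a methyl group. An isopropyl group stands at the far end of the ring. And what must change? C3-N7 forms and C3-O6 breaks, while O6-C9 rises to a double bond and C9-N7 drops to a single bond.

Now think along with the forecaster. The forecaster pictured N7 swinging toward C3 as an internal nucleophile, with C3-O6 being cut. The forecaster reasoned that C3, O6, C9 and N7 would close one small ring at the transition state. It thought the two ring nitrogens would pull electron density out of the ring and make C3 receptive to attack. It argued that the developing negative charge should spread onto those nitrogens and lower the barrier. It thought the isopropyl group would work against this only slightly.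

What would stand on the other side of the ledger? The forecaster reasoned that bending the chain until N7 reaches C3 would cost energy, and that losing the conjugation between ring and oxygen would cost energy too. It concluded that the gains would offset part of these costs and leave one definite barrier.

And the shape of the saddle point? The forecaster reasoned that bond making and bond breaking would be coupled inside the small ring. It expected a roughly balanced, central transition state. It inferred from this a definite length for C3-N7 and another for C3-O6.

Now you can open the calculation. The setting, unless another is named: free energy (harmonic, 1 M), ωB97M-V/def2-TZVP//B3LYP-D3(BJ)/def2-SVP, the gas phase, with a barrier measured from the reactant at its lowest located minimum.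

How high is the climb? The calculation gives a 36.6 kcal/mol barrier above the reactant at its lowest located minimum, in free energy (harmonic, 1 M) at ωB97M-V/def2-TZVP//B3LYP-D3(BJ)/def2-SVP in the gas phase. The blind forecast of 31.0 kcal/mol for the barrier in free energy (harmonic, 1 M) above the reactant at its lowest located minimum at ωB97M-V/def2-TZVP//B3LYP-D3(BJ)/def2-SVP in the gas phase was 5.6 kcal/mol too low.

Where does the path end? The step closes with a reaction energy of -21.9 kcal/mol between the reactant and the product, each at its lowest located minimum, in free energy (harmonic, 1 M) at ωB97M-V/def2-TZVP//B3LYP-D3(BJ)/def2-SVP in the gas phase.

Turn next to the geometry, starting with the new bond. Your reference for it is C3-N7 measuring 1.40 Å at the product end of the path. Back on the saddle point, the optimised structure has C3-N7 measuring 1.79 Å at the transition state. The forecast of 1.95 Å for C3-N7 was 0.16 Å too long.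

What about the old bond? The path opens with C3-O6 measuring 1.37 Å at the reactant end of the path, and the saddle point has C3-O6 measuring 1.67 Å at the transition state. The forecast of 1.85 Å for C3-O6 was 0.18 Å too long.

Two more questions remain, and both need a definition. By bond order is meant the Wiberg bond order in the IAO basis, by charge the IAO charge, at B3LYP-D3(BJ)/def2-SVP.

Where does the charge sit? The path opens with a charge of -0.32 e on N7 at the reactant end of the path and a charge of -0.31 e on O6. The saddle point carries a charge of -0.21 e on N7 at the transition state and a charge of -0.37 e on O6. On the ring carbon you compare a charge of 0.43 e on C3 at the reactant end of the path with a charge of 0.44 e on C3 at the transition state.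

How far have the bonds come? In the computed saddle point you find C3-N7 with a bond order of 0.51 and C3-O6 with a bond order of 0.57. The chain between oxygen and nitrogen has O6-C9 with a bond order of 1.29 and C9-N7 with a bond order of 1.60. C3-N7 stands at 47% of its change in bond order, and C3-O6 stands at 40% of its change in bond order. On average the two forming and breaking bonds stand at 44% of their change in bond order. The blind forecast that the transition state would be central holds: this is a central transition state.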